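How high is the barrier for this ring closure, and where on the path does its transition state sit?

Let us begin with what the forecaster could see, and what not. It had the drawn structures and the list of bonds that change, and it had no number from the calculation: no energy, no length, no charge. Partner A is `C[C:6](C)=[S+:9][O-:2]`, which bears O2, C6 and S9, and partner B is `[CH:1]#[CH:8]`, which bears C1 and C8. In partner A, C6 carries two methyl groups and a double bond to S9, and S9 carries O2. The formal positive charge stands on S9 and the formal negative charge on O2. In partner B, C1 and C8 are joined by a triple bond. The drawn product has a five-membered ring. C6-C1 and O2-C8 are the two new bonds, C6-S9 drops to a single bond, and C1 and C8 end up joined by a double bond.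

From there the forecaster worked toward the lengths. The forecaster reasoned, probably mistakenly, that the two methyl groups would make C6 the more nucleophilic end of partner A; in a sulfine like this one, that end is usually the oxygen. It also thought that those groups would obstruct the approach to C6. The forecaster expected O2 to be small and, probably also mistakenly, a good acceptor for electron density from partner B, though this electron-rich oxygen is more likely a donor. It concluded that O2-C8 should be shorter than C6-C1 at the transition state. On the height of the barrier, the forecaster reasoned that the high-lying antibonding orbitals of partner B would give a poor orbital match. It argued that the entropic cost of bringing two molecules into a tight cyclic arrangement would push the free-energy barrier well above the electronic one. The forecaster reasoned that gaining two strong sigma bonds for two pi bonds would make the reaction exergonic. It concluded that the transition state should sit near the middle of the path.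

Now the calculation, starting with the geometry. The saddle point between the two sides has a single imaginary frequency of 484i cm-1. At this structure the carbon end of the ring-forming pair shows C6-C1 at 2.20 Å at the transition state. The forecast of 2.25 Å for C6-C1 was 0.05 Å too long, which counts as a hit. On the oxygen side, the optimised structure has O2-C8 at 2.16 Å. As for that distance, the forecast of 2.10 Å for O2-C8 was 0.06 Å too short, which counts as a hit. For comparison, the calculation carries these two bonds on to C6-C1 at 1.52 Å at the product end of the path and O2-C8 at 1.35 Å.

Next come the energies, and one convention covers them: energies are given in free energy (harmonic, 1 atm) at M06-2X/def2-TZVP//B3LYP-D3(BJ)/def2-SVP in the gas phase, unless something else is named, and a barrier is counted from the separated molecules. For the step as a whole, the calculation has a -32.8 kcal/mol reaction energy in free energy (harmonic, 1 atm) between the separate, relaxed molecules of the two sides at M06-2X/def2-TZVP//B3LYP-D3(BJ)/def2-SVP in the gas phase. The climb to the saddle point is what you asked about, and here the computed value is a barrier in free energy (harmonic, 1 atm) above the separated molecules at M06-2X/def2-TZVP//B3LYP-D3(BJ)/def2-SVP in the gas phase that comes to 36.3 kcal/mol. The blind forecast of 30.0 kcal/mol for the barrier in free energy (harmonic, 1 atm) above the separated molecules at M06-2X/def2-TZVP//B3LYP-D3(BJ)/def2-SVP in the gas phase was 6.3 kcal/mol too low.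

What do the orbitals of the separate molecules look like? Partner A has the HOMO of partner A at -6.4 eV at B3LYP-D3(BJ)/def2-SVP and the LUMO of partner A at -1.8 eV at B3LYP-D3(BJ)/def2-SVP. Partner B has the HOMO of partner B at -8.0 eV at B3LYP-D3(BJ)/def2-SVP and the LUMO of partner B at 1.0 eV at B3LYP-D3(BJ)/def2-SVP. Pairing them up, the gap from the HOMO of partner A to the LUMO of partner B at B3LYP-D3(BJ)/def2-SVP, 7.3 eV, is larger than the gap from the HOMO of partner B to the LUMO of partner A at B3LYP-D3(BJ)/def2-SVP, 6.2 eV.

Let us look inside the saddle point itself, where charges are IAO charges and bond orders are Wiberg bond orders in the IAO basis, at B3LYP-D3(BJ)/def2-SVP. The partners carry a net charge of -0.01 e on partner A at the transition state and a net charge of 0.01 e on partner B at the transition state. Atom by atom, the path starts from a charge of -0.80 e on O2 at the reactant end of the path and passes through a charge of -0.70 e on O2 at the transition state. At the carbon that meets O2, the pair of values is a charge of -0.20 e on C8 at the reactant end of the path and a charge of -0.11 e on C8 at the transition state. The bonds already present in the two molecules stand at C6-S9 with a bond order of 1.29, C1-C8 with a bond order of 2.55 and S9-O2 with a bond order of 1.15. Turning to the new bonds, the bond order of C6-C1 at the transition state, 0.35, and that of O2-C8, 0.31, are about the same. In the motion across the saddle, of the stretching of the two forming bonds in the imaginary mode, C6-C1 makes up 57%; the companion figure is that of the stretching of the two forming bonds in the imaginary mode, O2-C8 makes up 43%. Measured against the whole path, C6-C1 stands at 35% of its change in bond order at the transition state, and O2-C8 stands at 27% of its change in bond order. On average the two forming bonds stand at 31% of their change in bond order.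

That brings us to your last question, the place of the saddle point along the path: the blind forecast that the transition state would be central does not hold: the saddle point is early.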